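Take the step as drawn: `C[B@@H-:4](c1ccc([N+](=O)[O-])cc1)[N+:8](C)=[CH2:5]>>C[B:4](c1ccc([N+](=O)[O-])cc1)[N:8](C)[CH3:5]`. On the left, B4 carries a methyl group, a phenyl ring with a nitro group para to the boron, the hydrogen H4, and N8. Boron bears the formal negative charge and N8 the formal positive charge. N8 holds a methyl group of its own and a double bond to C5, a methylene end. On the right, the former H4 is bonded to C5, which has become a second methyl group on N8, and neither B4 nor N8 bears a formal charge. H4-C5 forms, B4-H4 breaks, and C5-N8 drops to a single bond.

The step drawn here, read from left to right, is a hydride shift from boron to carbon in the Lewis adduct of a borane and an imine. The step starts from the Lewis adduct of the borane and the imine, and the B-N bond stays; the saddle point and the path are computed here for that adduct alone, in the gas phase.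

The drawing gives the two ends and says nothing of the climb between them, so three things have to be known. How high is the barrier? From which point is it counted? How far does the figure move when the level of theory changes?

What follows is electronic energy at ωB97M-V/def2-TZVP on geometries from B3LYP-D3(BJ)/def2-SVP in the gas phase, with each barrier counted from the reactant at its lowest located minimum, wherever nothing else is named. On that convention, the saddle point of this hydride shift stands at a barrier of 29.6 kcal/mol above the reactant at its lowest located minimum, in electronic energy at ωB97M-V/def2-TZVP//B3LYP-D3(BJ)/def2-SVP in the gas phase.

A sceptic asks next about the zero of that figure. The path has a minimum of its own at the reactant end, and that minimum is a second possible start for the count. Taking it as the start yields a barrier of 29.0 kcal/mol above the minimum at the reactant end of the path, in electronic energy at ωB97M-V/def2-TZVP//B3LYP-D3(BJ)/def2-SVP in the gas phase.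

Then comes the level of theory, with the geometries held fixed and the energies worked out anew. On the geometries optimised at B3LYP-D3(BJ)/def2-SVP, the saddle point's and those of the minima on both sides, the barrier in electronic energy above the reactant at its lowest located minimum in the gas phase comes to 29.9 kcal/mol at B3LYP-D3(BJ)/def2-SVP, 30.4 kcal/mol at B3LYP-D3(BJ)/def2-TZVP, 28.2 kcal/mol at PBE0-D3(BJ)/def2-TZVP, 30.0 kcal/mol at ωB97X-D/6-311+G(d,p) and 29.6 kcal/mol at ωB97M-V/def2-TZVP.

Each of these values can be held against the level that produced the geometries. Does the figure stay put when the basis set alone changes? With B3LYP-D3(BJ)/def2-SVP as the reference, B3LYP-D3(BJ)/def2-TZVP//B3LYP-D3(BJ)/def2-SVP moves the barrier, counted from the reactant at its lowest located minimum, by no more than 0.5 kcal/mol, in electronic energy in the gas phase: the two values count as about the same. What happens when both the functional and the basis set change? With B3LYP-D3(BJ)/def2-SVP as the reference, ωB97X-D/6-311+G(d,p)//B3LYP-D3(BJ)/def2-SVP moves the barrier, counted from the reactant at its lowest located minimum, by no more than 0.1 kcal/mol, in electronic energy in the gas phase: the two values count as about the same. One further functional remains to be tested. With B3LYP-D3(BJ)/def2-SVP as the reference, PBE0-D3(BJ)/def2-TZVP//B3LYP-D3(BJ)/def2-SVP gives a barrier, counted from the reactant at its lowest located minimum, that is 1.7 kcal/mol lower, in electronic energy in the gas phase.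

Where does the path lead, once H4 has reached C5? The path carries a reaction energy of -31.7 kcal/mol between the minima at the two ends of the path, in electronic energy at B3LYP-D3(BJ)/def2-SVP in the gas phase. The step has a reaction energy of -31.0 kcal/mol between the minima at the two ends of the path, in electronic energy at ωB97M-V/def2-TZVP//B3LYP-D3(BJ)/def2-SVP in the gas phase.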